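Let us begin with what the forecaster had on the board: the structures, the bonds that change, the level, the medium and the question put to it. It saw no number of the calculation, so everything it offered had to come from the drawing. Here is the reaction as drawn: `CC(=O)O/[CH:3]=[CH:8]/[C:7](C)=[CH2:9].C/[CH:4]=[CH:5]\C=O>>CC(=O)O[C@@H:3]1[CH:8]=[C:7](C)[CH2:9][C@H:4](C)[C@@H:5]1C=O`.

The step drawn here, read from left to right, is a Diels-Alder reaction.

Partner A is `[CH2:9]=[C:7](C)/[CH:8]=[CH:3]/OC(C)=O`, which bears C3, C7, C8 and C9, and partner B is `C/[CH:4]=[CH:5]\C=O`, which bears C4 and C5.

We read the labels slowly. C3 carries the oxygen of the acetoxy group and is joined to C8. C8 is joined to C7, which bears a methyl group, and C7 is joined to the methylene end, C9. In partner B, C4 bears a methyl group, C5 bears the formyl group, and a double bond joins the two. C9-C4 and C3-C5 are the two bonds that form, and the product ring has six atoms: C3, C8, C7, C9, C4 and C5. On the way there, C7-C8 rises to a double bond, while C9-C7, C8-C3 and C4-C5 each drop to a single bond.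

From the structures one would expect the oxygen on C3 to act as a donor and to concentrate the occupied frontier orbital on C9. One would expect the aldehyde on C5 to make C4 the electrophilic carbon of partner B. The forecaster therefore expected C9-C4 to be the shorter forming bond and C3-C5 the longer one. The forecaster thought the methyl on C4 would keep C9-C4 from getting very short. The forecaster thought the oxygen on C3 would let C3-C5 stretch further. The forecaster judged that this pairing should make the partners reactive. It reasoned that the methyl on C4 and the loss of planarity in partner B should add to the cost. The forecaster concluded that the transition state would be an early one, with lengths closer to the separated reactants than to the product.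

Now we turn to the calculation. It locates a saddle point with a single imaginary frequency of 463i cm-1, and the path runs in one stage. We take the bond to the methylene end: the optimised structure has C9-C4 measuring 2.02 Å at the transition state. The forecast of 2.15 Å for C9-C4 turned out 0.13 Å too long, which counts as a hit. The bond at the acetoxy carbon comes next, with C3-C5 measuring 2.57 Å. The forecast of 2.50 Å for C3-C5 turned out 0.07 Å too short, which counts as a hit. For scale, we write beside them C9-C4 measuring 1.54 Å at the product end of the path and C3-C5 measuring 1.54 Å.

How far have the two new bonds come? We need our yardstick here: the bond orders are of Wiberg's kind, in the IAO basis and the charges are IAO charges, at B3LYP-D3(BJ)/def2-SVP. The saddle point carries a C9-C4 bond order of 0.49 at the transition state and a C3-C5 bond order of 0.20. Along the chain of partner A we find a C7-C8 bond order of 1.34, a C9-C7 bond order of 1.38 and a C8-C3 bond order of 1.51, and in partner B we find a C4-C5 bond order of 1.37. C9-C4 stands at 49% of its change in bond order, and C3-C5 stands at 20% of its change in bond order. The two forming bonds have made 35% of their change in bond order on average. We also write up a synchronicity of 0.58 at the transition state. The blind forecast that the transition state would be early holds: the transition state is early.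

Now the motion at the saddle point itself: of the stretching of the two forming bonds in the imaginary mode, C9-C4 makes up 88%. The frontier orbitals come next, and we set the HOMO of partner A at -6.2 eV at B3LYP-D3(BJ)/def2-SVP beside the LUMO of partner B at -1.9 eV at B3LYP-D3(BJ)/def2-SVP. The gap from the HOMO of partner A to the LUMO of partner B at B3LYP-D3(BJ)/def2-SVP, 4.3 eV, is smaller than the gap from the HOMO of partner B to the LUMO of partner A at B3LYP-D3(BJ)/def2-SVP, 6.0 eV. Turning to the flow of charge, partner A has given up 0.17 e of charge at the transition state, and partner B has taken up 0.17 e of charge at the transition state.

That leaves the energies, and we fix the convention for them: unless something else is named, barriers are counted from the separated molecules and given in electronic energy, in the gas phase, at B3LYP-D3(BJ)/def2-TZVP//B3LYP-D3(BJ)/def2-SVP. The step as a whole comes to a reaction energy of -34.9 kcal/mol at B3LYP-D3(BJ)/def2-TZVP//B3LYP-D3(BJ)/def2-SVP in the gas phase, in electronic energy, between the separate, relaxed molecules of the two sides. What does it cost to bend the partners? The electronic distortion energy of partner B at B3LYP-D3(BJ)/def2-SVP in the gas phase, 13.5 kcal/mol, is smaller than that of partner A, 18.1 kcal/mol. The 18.1 kcal/mol of electronic energy to distort partner A, the 13.5 kcal/mol of electronic energy to distort partner B and the electronic interaction energy of -22.1 kcal/mol between them add up to the barrier of 9.5 kcal/mol in electronic energy above the separated molecules at B3LYP-D3(BJ)/def2-SVP in the gas phase. For the climb itself, the calculation arrives at a barrier of 13.5 kcal/mol at B3LYP-D3(BJ)/def2-TZVP//B3LYP-D3(BJ)/def2-SVP in the gas phase, in electronic energy, above the separated molecules. The blind forecast of 16.0 kcal/mol for the barrier in electronic energy above the separated molecules at B3LYP-D3(BJ)/def2-TZVP//B3LYP-D3(BJ)/def2-SVP in the gas phase turned out 2.5 kcal/mol too high. With the geometries unchanged, a better level, ωB97M-V/def2-TZVP, gives this step a barrier of 16.3 kcal/mol and a reaction energy of -45.6 kcal/mol.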